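What can be read off the drawn structures before any number is asked for? The first reactant, `O[CH:1]=[O:3]`, has a carbonyl carbon C1 that bears a hydroxyl group and a double bond to O3. The second, `C=[C:8]=[CH:5][CH2:4]C`, is an allene whose central carbon is C8. Next to C8 stands C5, and next to C5 stands C4, which bears a methyl group and the hydrogen H4. The product is one molecule, `C=[C:8]([CH:1](O)[OH:3])/[CH:5]=[CH:4]\C`. Set side by side, the drawings show what has to change. C1-C8 forms. O3-H4 forms. C4-H4 breaks. C8-C5 drops to a single bond, C5-C4 rises to a double bond, and C1-O3 drops to a single bond.

What would one say without a computer? The forecaster reasoned that the hydroxyl group on C1 donates into the carbonyl and should leave C1 a weak electrophile. It reasoned that turning the cumulated double bonds into a conjugated diene should ease the climb, and that the methyl group on C4 should help slightly. Weighing these, the forecaster expected a barrier typical of unactivated partners. For the geometry, the forecaster pictured a carbon-carbon contact that should still be long, with only a small share of its bond order in place. The hydrogen was expected to sit about equally between its two partners, so the forecaster concluded that C4-H4 would be further along than C1-C8.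

The RGD1 data set gives the saddle point and the energies: electronic energies at B3LYP-D3/TZVP in the gas phase, each side as the set optimised it, each molecule on its own. Ours, on the set's geometries, are the bond orders (Wiberg, IAO basis) and the IAO charges, at B3LYP-D3(BJ)/def2-SVP. The set assigned the saddle point to this reaction with a trained classifier, and it reports no path followed from it at a DFT level.

How long are the three bonds in the ring of six reacting atoms? The optimised saddle point has C1-C8 at 1.93 Å and O3-H4 at 1.36 Å and C4-H4 at 1.29 Å at the transition state. On the carbon-carbon contact: the forecast of 2.15 Å for C1-C8 was 0.22 Å too long. The forecast of 1.32 Å for C4-H4 was 0.03 Å too long, which counts as a hit.

How far has each bond come? By bond order, C1-C8 stands at 52% of its change in bond order, and C4-H4 stands at 46% of its change in bond order. That is a larger share for C1-C8 than the forecaster pictured. For the third bond, O3-H4 stands at 40% of its change in bond order. Now the comparison of the two bonds. The blind forecast that C4-H4 would be further along than C1-C8 at the transition state has the numbers leaning against it: they put C1-C8 ahead, though not by enough on every measure for a firm call. Which side does this picture look like? The saddle point is central, and the calculation attaches a synchronicity of 0.94 at the transition state.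

Only now, how high is the climb? The calculation finds a barrier above the separate reactants that comes to 33.3 kcal/mol. As for that height, the blind forecast of 33.0 kcal/mol for the barrier was 0.3 kcal/mol too low, which counts as a hit. How do the two sides compare? The answer is a -11.9 kcal/mol reaction energy. The way back then faces a 45.2 kcal/mol reverse barrier above the product.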